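The question: what is the barrier of the step `CCC[C@:4]1(C)[CH2:9][O:5][C:1]1=O>>CCC[C:4](C)=[C:1]=O.[CH2:9]=[O:5]`, and how far does its number depend on the way it is counted? C4 carries a methyl group and a propyl group and is bonded to C9 and C1, while O5 bridges C9 and C1. C9 is a bare methylene end, and C1 carries the carbonyl oxygen. The drawn reactant `CCC[C@:4]1(C)[CH2:9][O:5][C:1]1=O` has a four-membered ring. The C4-C9 bond and the O5-C1 bond break, C4-C1 rises to a double bond and C9-O5 rises to a double bond. That leaves the ketene `CCCC(C)=C=O` and the carbonyl compound `C=O`. The step drawn here, read from left to right, is a [2+2] cycloreversion of a beta-lactone to a ketene and a carbonyl compound.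

The forecaster reasoned that two strong sigma bonds give way to two pi bonds. It reasoned that ketenes are high-energy species. Opening the four-membered ring should offset only part of that loss. The step should therefore be clearly endothermic. With weak substituent assistance and a geometrically constrained transition state, the barrier should lie well above the reaction energy.

Now for the numbers: what follows is electronic energy at ωB97M-V/def2-TZVP on geometries from B3LYP-D3(BJ)/def2-SVP in the gas phase wherever nothing else is named, with each barrier counted from the reactant at its lowest located minimum. The calculation gives a barrier in electronic energy above the reactant at its lowest located minimum at ωB97M-V/def2-TZVP//B3LYP-D3(BJ)/def2-SVP in the gas phase that comes to 63.5 kcal/mol. The blind forecast of 52.0 kcal/mol for the barrier in electronic energy above the reactant at its lowest located minimum at ωB97M-V/def2-TZVP//B3LYP-D3(BJ)/def2-SVP in the gas phase lies 11.5 kcal/mol under the calculated value. On the product side stands a 40.2 kcal/mol reaction energy in electronic energy between the separate, relaxed molecules of the two sides at ωB97M-V/def2-TZVP//B3LYP-D3(BJ)/def2-SVP in the gas phase. The blind forecast of 33.0 kcal/mol for the reaction energy in electronic energy between the separate, relaxed molecules of the two sides at ωB97M-V/def2-TZVP//B3LYP-D3(BJ)/def2-SVP in the gas phase lies 7.2 kcal/mol under the calculated value.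

The next matter is the starting point of the count. The same saddle point can also be counted from a second zero, the one that belongs to the path itself. That count yields a barrier in electronic energy above the minimum at the reactant end of the path at ωB97M-V/def2-TZVP//B3LYP-D3(BJ)/def2-SVP in the gas phase that comes to 62.5 kcal/mol.

The level of theory comes next, with the structures left untouched. With the saddle point and the minima on both sides kept as optimised at B3LYP-D3(BJ)/def2-SVP, the barrier in electronic energy above the reactant at its lowest located minimum in the gas phase comes to 59.5 kcal/mol at B3LYP-D3(BJ)/def2-SVP, 56.2 kcal/mol at B3LYP-D3(BJ)/def2-TZVP, 65.7 kcal/mol at PBE0-D3(BJ)/def2-SVP, 62.7 kcal/mol at PBE0-D3(BJ)/def2-TZVP and 63.5 kcal/mol at ωB97M-V/def2-TZVP. Each of these can be set against the level of the geometries themselves. For the first comparison, in electronic energy in the gas phase, the change from B3LYP-D3(BJ)/def2-SVP to B3LYP-D3(BJ)/def2-TZVP//B3LYP-D3(BJ)/def2-SVP lowers the barrier, counted from the reactant at its lowest located minimum, by 3.3 kcal/mol. For the second, in electronic energy in the gas phase, the change from B3LYP-D3(BJ)/def2-SVP to PBE0-D3(BJ)/def2-SVP//B3LYP-D3(BJ)/def2-SVP raises the barrier, counted from the reactant at its lowest located minimum, by 6.3 kcal/mol. For the third, in electronic energy in the gas phase, the change from B3LYP-D3(BJ)/def2-SVP to PBE0-D3(BJ)/def2-TZVP//B3LYP-D3(BJ)/def2-SVP raises the barrier, counted from the reactant at its lowest located minimum, by 3.2 kcal/mol.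

Last come the solvent models, four of them, the first two for one solvent and the other two for a second. Taking the first model, going from the gas phase to a conductor-like polarizable continuum model of acetonitrile at B3LYP-D3(BJ)/def2-SVP, in electronic energy, moves the barrier, counted from the reactant at its lowest located minimum, by 0.8 kcal/mol, which counts as about the same. Taking the second, going from the gas phase to the SMD (solvation model based on density) continuum model of acetonitrile at B3LYP-D3(BJ)/def2-SVP, in electronic energy, raises the barrier, counted from the reactant at its lowest located minimum, by 1.3 kcal/mol. With the third, going from the gas phase to a conductor-like polarizable continuum model of toluene at B3LYP-D3(BJ)/def2-SVP, in electronic energy, moves the barrier, counted from the reactant at its lowest located minimum, by 0.5 kcal/mol, which counts as about the same. With the fourth, going from the gas phase to the SMD (solvation model based on density) continuum model of toluene at B3LYP-D3(BJ)/def2-SVP, in electronic energy, moves the barrier, counted from the reactant at its lowest located minimum, by 0.8 kcal/mol, which counts as about the same.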